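How does a carbamoyl carbon swap one carbon neighbour for another inside a ring of four atoms, and what does that cost?

The step is `[H]/N=[C:2](/[C:9](N)=O)[NH:1][C:8](C)=O>>C[C:8](=O)[C:9](N)=O.N=[C:2]=[NH:1]`. Reading the reactant `[H]/N=[C:2](/[C:9](N)=O)[NH:1][C:8](C)=O`: C2 is the amidine carbon. It carries an imine nitrogen, the primary amide carbon C9, and N1. N1 in turn carries the acetyl carbon C8. So C9, C2, N1 and C8 sit in a row, and C9 and C8 are the two ends of it.

The products are `C[C:8](=O)[C:9](N)=O` and `N=[C:2]=[NH:1]`. Comparing the drawings: C9-C8 forms, which joins the amide carbon to the acetyl carbon. C9-C2 breaks and N1-C8 breaks, which cuts out the middle pair C2 and N1 as the small cumulated fragment. N1-C2 rises to a double bond. One bond made, two bonds lost, and the reacting atoms form a ring of four atoms at the transition state.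

Questions to keep open. How long are the three forming and breaking bonds at the saddle point? Which of the two breaking bonds has come further? Where does the saddle point sit between the two sides?

Bond orders (Wiberg, IAO basis) and IAO charges are ours, at B3LYP-D3(BJ)/def2-SVP on the geometries of the RGD1 data set. The saddle point and the energies are that set's own: electronic energies at B3LYP-D3/TZVP in the gas phase, each side as the set optimised it, each molecule on its own. The set assigned the saddle point to this reaction with a trained classifier, and it reports no path followed from it at a DFT level.

On geometry, the optimised saddle point shows lengths of 2.00 Å for C9-C8 and 2.21 Å for C9-C2 and 1.57 Å for N1-C8 at the transition state. For the two bonds to C9, C9-C8 at the transition state, 2.00 Å, is shorter than C9-C2, 2.21 Å.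

Now the shares of change. For the two breaking bonds: C9-C2 has made 76% of its change in bond order at the transition state, and N1-C8 has made 35% of its change in bond order. Put as a fact, at the transition state, C9-C2 is further along than N1-C8. The bond orders say the same thing directly: the bond order of C9-C2 at the transition state, 0.22, is smaller than that of N1-C8, 0.73. For the new bond, C9-C8 has made 47% of its change in bond order at the transition state, and C9-C2 is further along than C9-C8 at the transition state.

What about the bond that stays in the small fragment? The calculation finds a bond order of 1.49 for N1-C2 at the transition state.

Where does the saddle point sit overall? Here the three forming and breaking bonds have made 52% of their change in bond order on average, and the saddle point is central. How evenly the changes are spread is captured by a synchronicity of 0.78 at the transition state.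

Then the energies. The forward climb comes out as a barrier of 88.1 kcal/mol above the reactant. Setting the two sides against each other yields a reaction energy of 34.2 kcal/mol. For the way back there is a reverse barrier of 53.9 kcal/mol above the separate products.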